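The forecaster could see the drawn structures and the bonds that change, and it could see no number of the calculation. The step as drawn is `Clc1cc2c(cc1)nc(s2)NC(Nc1[cH:9][c:2]([O:5][C:4](C)(C)[CH:3]=[CH2:6])c2c(ccc(c2)S(=O)(=O)O)c1)=O>>O=C(NC1=Cc2ccc(cc2[C:2](=[O:5])[C@@H:9]1[CH2:6][CH:3]=[C:4](C)C)S(=O)(=O)O)Nc1sc2c(n1)ccc(Cl)c2`.

What happens here is a Claisen rearrangement of an allyl aryl ether.

What do the drawings show? In the reactant O5 links the ring carbon C2 to C4, which carries two methyl groups and the vinyl group made of C3 and C6. C6-C9 forms and C4-O5 breaks. In the product O5 sits on C2 as a carbonyl oxygen, C2-C9 is a single bond, and C9 bears the chain that ends in C4, with its double bond moved from C3-C6 to C3-C4.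

How high should the barrier be? The forecaster reasoned that the ring holding C2 and C9 would cost less to dearomatise because the second ring would keep its benzene sextet. It argued that the urea nitrogen next to C9 would make C9 more nucleophilic. The distant sulfonic acid group should withdraw slightly. The forecaster judged the tertiary C4 to be the most important feature. It reasoned that the C4-O5 bond would be weak and would develop cationic, allyl-stabilised character as it stretched. Such features should lower the barrier below that of the parent allyl phenyl ether. The forecaster concluded with one figure for the barrier.

How long should the two bonds be at the saddle point? The forecaster reasoned that the tertiary centre would make the transition state somewhat dissociative. It expected C4-O5 to be stretched beyond its length in the unsubstituted case. It reasoned that C6-C9 would remain long because the terminal vinyl carbon would be only beginning to engage.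

What does the step cost in the calculation? Counting starts at the minimum on the reactant side, with gas-phase electronic energy.

A neural network potential named OrbMol v2 yielded both energies and geometries.

The two sides of the step differ by a reaction energy of -1.3 kcal/mol, from one end of the path to the other. The calculation then gives a barrier of 27.4 kcal/mol. The blind forecast of 27.0 kcal/mol for the barrier ended up 0.4 kcal/mol too low. The path began from one starting conformer.

How far have the bonds changed at the transition state? Wiberg bond orders were computed with GFN2-xTB. The chain of C4, C3 and C6 shows a bond order of 1.38 for C3-C4 at the saddle and a bond order of 1.53 for C6-C3. On the ring side the optimised structure has a bond order of 1.24 for C2-C9 and a bond order of 1.47 for O5-C2. The two bonds that form and break carry a bond order of 0.29 for C6-C9 and a bond order of 0.25 for C4-O5.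

And the lengths? For the bond that breaks, the computed structures have a C4-O5 distance of 1.47 Å at the path's reactant end and C4-O5 measuring 2.14 Å in the transition state. The guess of 2.30 Å for C4-O5 came out 0.16 Å too long.

For the bond that forms, the geometries show C6-C9 at 1.57 Å in the path's last minimum and C6-C9 measuring 2.25 Å in the transition state. The forecast of 2.45 Å for C6-C9 lay 0.20 Å too long. The potential was built to copy ωB97M-V with def2-TZVPD. The energy of the saddle point was lowered by three tenths of a kcal/mol, a correction fitted to DFT on related steps.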